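A: Read the structure as drawn, `C1CC([C@@H:1]([CH2:4][CH:7]=[CH2:9])[CH:6]=[CH2:8])C1`. C1 is a stereocentre that carries three carbon groups: a cyclobutyl ring, a vinyl group made of C6 and C8, and an allyl group made of C4, C7 and C9. Both alkenes end in a methylene group.

B: And the product?

A: It is `C1CC(/[CH:1]=[CH:6]\[CH2:8][CH2:9][CH:7]=[CH2:4])C1`. C4-C1 breaks and C9-C8 forms. C1-C6 rises to a double bond and C6-C8 drops to a single bond. On the allyl side C7-C4 rises to a double bond and C9-C7 drops to a single bond. The cyclobutyl ring is left as it is, now attached to an alkene carbon.

B: So the six labelled carbons are the whole event. What shape do they take at the saddle point?

A: The reacting atoms form a ring of six atoms, and the path studied is the boat.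

B: What would one say from the structures alone?

A: The forecaster reasoned that the boat sets the two allyl halves eclipsed over each other, with repulsion between their middle carbons. It expected the barrier to lie above that of a chair for that reason. The forecaster thought the cyclobutyl group might push the cleavage at C1 a little forward, but it judged that effect too small to separate the two changes, so it guessed that they would go together. The saddle point should be central, the forecaster argued, since the product would be only slightly more stable and the substituent pattern is nearly symmetric. It expected a single stage with no intermediate.

B: Then let us walk the path. What are the conventions?

A: For the heights, energies are given in electronic energy at B3LYP-D3(BJ)/def2-SVP in the gas phase, unless something else is named, and a barrier is counted from the minimum at the reactant end of the path. For the bonds, the bond orders are of Wiberg's kind, in the IAO basis and the charges are IAO charges.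

B: Take a point on the way up and look at the two ends of the six-atom ring.

A: There, at 26% of the stretch of the path in which the bonds change the electronic energy at B3LYP-D3(BJ)/def2-SVP in the gas phase is 32.8 kcal/mol above the minimum at the reactant end of the path, with C9-C8 at 2.51 Å (bond order 0.11), C4-C1 at 1.99 Å (0.70).

B: Where is the top?

A: In position, the transition state comes at 51% of the stretch of the path in which the bonds change. The climb comes out as a barrier in electronic energy above the minimum at the reactant end of the path at B3LYP-D3(BJ)/def2-SVP in the gas phase that comes to 39.8 kcal/mol. On the same geometries the second method yields a barrier in electronic energy above the minimum at the reactant end of the path at ωB97M-V/def2-TZVP//B3LYP-D3(BJ)/def2-SVP in the gas phase that comes to 47.4 kcal/mol.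

B: How does the height stand against the blind figure?

A: The blind forecast of 41.0 kcal/mol for the barrier in electronic energy above the minimum at the reactant end of the path at B3LYP-D3(BJ)/def2-SVP in the gas phase was 1.2 kcal/mol too high, which counts as a hit.

B: And the location of the saddle point?

A: As to that, the blind forecast that the transition state would be central holds: judged by how far the bond changes have come, the transition state is central.

B: Now the two sigma bonds at the top.

A: In the optimised saddle point, at the transition state, C4-C1 is further along than C9-C8. Along the stretch, C4-C1 is half changed at 42% of the stretch of the path in which the bonds change, and C9-C8 is half changed at 59% of that stretch.

B: Does that decide the sequence?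

A: The sequence: the blind forecast that the two bonds would change together along the path has the numbers leaning against it: they put C4-C1 ahead, though not by enough on every measure for a firm call.

B: Go on to the far end of the stretch and look at the same two distances again.

A: On the product side, at 100% of the stretch of the path in which the bonds change the electronic energy at B3LYP-D3(BJ)/def2-SVP in the gas phase is 17.2 kcal/mol above the minimum at the reactant end of the path, with C9-C8 at 1.67 Å (bond order 0.91), C4-C1 at 2.69 Å (0.03).

B: Is there any stop on the way?

A: On the number of stages, the blind forecast that the path would run in one stage holds: the path has a single stage.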